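The ring in which the bonds change has five atoms, and the reaction as drawn names them: `CC[N+:2](=[CH2:5])[O-:8].C1COC([C:7]#[CH:4])O1>>CC[N:2]1[CH2:5][C:7](C2OCCO2)=[CH:4][O:8]1`. Going round it, C5 is joined to N2, N2 to O8, O8 to C4, C4 to C7, and C7 closes back onto C5. Three of these atoms come from `[CH2:5]=[N+:2]([O-:8])CC`, where N2 carries a formal positive charge and O8 a formal negative one. The other two come from `[CH:4]#[C:7]C1OCCO1`, where C7 bears the ring with two oxygens and C4 bears a hydrogen. As drawn, from left to right, this step is a 1,3-dipolar cycloaddition of a nitrone to an alkyne. Two bonds form, C5-C7 and O8-C4. C5-N2 drops to a single bond. C7-C4 is drawn triple on the left and double on the right.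

So what has to be known? How high is the saddle point between these structures? And is that height one number, or several?

Before any barrier can be quoted, a sceptic asks what it is counted in and from where. Here the level is ωB97M-V/def2-TZVP//B3LYP-D3(BJ)/def2-SVP in the gas phase, energies are told in electronic energy and a barrier is measured from the complex of the two partners, save where something else is named. For this saddle point the calculation gives a 16.6 kcal/mol barrier above the complex of the two partners, in electronic energy at ωB97M-V/def2-TZVP//B3LYP-D3(BJ)/def2-SVP in the gas phase.

Does that figure belong to the structures alone, or also to the method? Keep the structures and change the level. In the calculation, one set of structures, the saddle point and the minima on both sides as optimised at B3LYP-D3(BJ)/def2-SVP, gives a barrier in electronic energy above the complex of the two partners in the gas phase of 13.1 kcal/mol at B3LYP-D3(BJ)/def2-SVP, 17.7 kcal/mol at M06-2X/def2-TZVP, 17.3 kcal/mol at ωB97X-D/6-311+G(d,p), 15.1 kcal/mol at ωB97X-D/def2-SVP and 16.6 kcal/mol at ωB97M-V/def2-TZVP.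

What has to be known next is the size of each departure from the level that made the geometry. Take the first of them: with B3LYP-D3(BJ)/def2-SVP as the reference, M06-2X/def2-TZVP//B3LYP-D3(BJ)/def2-SVP gives a barrier, counted from the complex of the two partners, that is 4.6 kcal/mol higher, in electronic energy in the gas phase. The next comparison stays on the same structures: with B3LYP-D3(BJ)/def2-SVP as the reference, ωB97X-D/6-311+G(d,p)//B3LYP-D3(BJ)/def2-SVP gives a barrier, counted from the complex of the two partners, that is 4.2 kcal/mol higher, in electronic energy in the gas phase. The last one does too: with B3LYP-D3(BJ)/def2-SVP as the reference, ωB97X-D/def2-SVP//B3LYP-D3(BJ)/def2-SVP gives a barrier, counted from the complex of the two partners, that is 2.0 kcal/mol higher, in electronic energy in the gas phase.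

One question remains: where does the step lead? It ends at `CCN1CC(C2OCCO2)=CO1`, with the new ring closed. The path has a reaction energy of -45.3 kcal/mol between the minima at the two ends of the path, in electronic energy at B3LYP-D3(BJ)/def2-SVP in the gas phase. The same path also shows a reaction energy of -46.9 kcal/mol between the minima at the two ends of the path, in electronic energy at ωB97M-V/def2-TZVP//B3LYP-D3(BJ)/def2-SVP in the gas phase.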